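At the reactant end of the path, before any bond has started to change, stands a single molecule, and the reaction as drawn takes it to a single product: `CN(C)C(=O)[C:5]1=[N:4][C@@H:3](C)[CH2:7]1>>CN(C)C(=O)[C:5](=[CH2:7])/[N:4]=[CH:3]/C`. As drawn, from left to right, this step is a four-electron ring opening of a 1-azetine.

What is the starting molecule? It is `C[C@H:3]1[CH2:7][C:5](C(=O)N(C)C)=[N:4]1`, and its ring holds four atoms: C5, N4, C3 and C7, in that order. C5 is doubly bonded to N4, N4 is singly bonded to C3, C3 is singly bonded to C7, and C7 is singly bonded to C5. That path around the ring returns to its starting atom, so the ring is four-membered and carries one double bond.

What stands on these four atoms? C5 bears the dimethylamide group, attached through its carbonyl carbon, with the two methyl groups on the amide nitrogen. C3 bears a methyl group and one hydrogen, and it is the stereocentre of the reactant. C7 is a methylene carbon with two hydrogens. N4 carries no substituent and is bonded only to its two ring neighbours.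

Which bonds change? C7-C3 breaks, and this opens the ring. C7-C5 rises to a double bond. N4-C3 rises to a double bond. C5-N4 drops to a single bond. The count is therefore one bond broken and three changed in order, and these four are the four bonds of the ring. The carbonyl group and the bonds to the methyl groups lie outside this list.

What stands at the other end? The product is `[CH2:7]=[C:5](/[N:4]=[CH:3]/C)C(=O)N(C)C`, an open chain that runs C7, C5, N4, C3. C7 is now a methylene end, doubly bonded to C5. C5 keeps the dimethylamide group and is singly bonded to N4. N4 is doubly bonded to C3, which keeps its methyl group and its one hydrogen. C3 is now a carbon of a double bond, and the stereocentre of the reactant is gone from the drawn product. Each hydrogen stays on the carbon that carried it in the reactant.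

Energies are electronic, at B3LYP-D3(BJ)/def2-SVP in the gas phase, counted from the minimum at the reactant end of the path; how far a bond has come means the share made of its change in Wiberg bond order between the path's two ends. The barrier comes to 32.1 kcal/mol, the reaction energy to -4.8 kcal/mol. At the saddle point C7-C3 measures 2.11 Å (bond order 0.56).

The breaking bond has come 45% of its way at the saddle point; the 284 steps of its class computed alike show a median of 46%, eight of ten between 44% and 50%: this step lies at the lower edge of that span, within a point of its end. Up to a reaction energy of -6.2 kcal/mol, their median, these steps make up the more downhill half, with saddle points at a median of 45%; the other half at 47%: in this class the bonds have come less far at the saddle points of the more downhill steps; this step is of the less downhill half. Its class beside two others computed alike, in the order of their median reaction energies; each gives that median and the median of how far the bonds have come at the saddle points: 3,848 steps of the kind a Diels-Alder reaction: -34.9 kcal/mol, 35%; 2,117 steps of the kind a Claisen-type [3,3]-sigmatropic rearrangement of an allyl vinyl or allyl aryl ether, sulfide or amine: -16.3 kcal/mol, 44%; this step's own class, 284 steps: -6.2 kcal/mol, 46%. A next step of this step's class has 4 points to allow for around the class's median: eight of ten or more of its steps keep within that; less far the more downhill that next step is.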